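`CCC[C:8](=[CH2:6])[N-:9][N+:5]#[C:1]C`

C1-C6 is the bond that has to be made in `CCC[C:8](=[CH2:6])[N-:9][N+:5]#[C:1]C>>CCC[C:8]1=[N:9][N:5]=[C:1](C)[CH2:6]1`, and as drawn no bond has to be broken. The other changes are changes of bond order in the drawing. C8-C6 drops to a single bond. N9-C8 rises to a double bond. C1-N5 drops from a triple to a double bond. The reactant is an open chain running C6, C8, N9, N5, C1, and the new bond joins its two ends. C8 carries the propyl chain and C1 the methyl group. N5 bears a formal positive charge and N9 a formal negative charge, and both formal charges are gone from the drawn product. That product, `CCCC1=NN=C(C)C1`, contains a five-membered ring with two adjacent nitrogen atoms. As drawn, from left to right, this step is a 1,5-electrocyclisation of an N-vinyl nitrile imine.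

How high is the saddle point on the way to that ring? From which point is its height counted? How far does the number move when the same geometries are taken to other methods, and how far when a continuum surrounds the molecule?

For the energies that answer these questions, the level is ωB97M-V/def2-TZVP//B3LYP-D3(BJ)/def2-SVP in the gas phase and the energies are given in electronic energy, unless something else is named; a barrier is counted from the reactant at its lowest located minimum. On this convention the step has a barrier in electronic energy above the reactant at its lowest located minimum at ωB97M-V/def2-TZVP//B3LYP-D3(BJ)/def2-SVP in the gas phase that comes to 14.7 kcal/mol. The path of the step begins at a minimum of its own, and that minimum offers a second starting point for the count. From there the calculation arrives at a barrier in electronic energy above the minimum at the reactant end of the path at ωB97M-V/def2-TZVP//B3LYP-D3(BJ)/def2-SVP in the gas phase that comes to 14.4 kcal/mol.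

Now the geometries stay fixed and the method changes. The barrier in electronic energy above the reactant at its lowest located minimum in the gas phase, always with the saddle point and the minima on both sides as optimised at B3LYP-D3(BJ)/def2-SVP, comes to 18.1 kcal/mol at B3LYP-D3(BJ)/def2-SVP, 15.5 kcal/mol at B3LYP-D3(BJ)/6-31G(d), 16.2 kcal/mol at ωB97X-D/6-311+G(d,p), 16.8 kcal/mol at ωB97X-D/def2-TZVP and 14.7 kcal/mol at ωB97M-V/def2-TZVP. Each alternative can then be held against the method of the geometries. Set against B3LYP-D3(BJ)/def2-SVP, B3LYP-D3(BJ)/6-31G(d)//B3LYP-D3(BJ)/def2-SVP lowers the barrier, counted from the reactant at its lowest located minimum, by 2.6 kcal/mol, both in electronic energy in the gas phase. In the same comparison, set against B3LYP-D3(BJ)/def2-SVP, ωB97X-D/6-311+G(d,p)//B3LYP-D3(BJ)/def2-SVP lowers the barrier, counted from the reactant at its lowest located minimum, by 1.9 kcal/mol, both in electronic energy in the gas phase. Likewise, set against B3LYP-D3(BJ)/def2-SVP, ωB97X-D/def2-TZVP//B3LYP-D3(BJ)/def2-SVP lowers the barrier, counted from the reactant at its lowest located minimum, by 1.3 kcal/mol, both in electronic energy in the gas phase.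

A surrounding continuum is the last change. Going from the gas phase to a conductor-like polarizable continuum model of acetonitrile at B3LYP-D3(BJ)/def2-SVP, in electronic energy, moves the barrier, counted from the reactant at its lowest located minimum, by 0.9 kcal/mol, which counts as about the same. Next, going from the gas phase to the SMD (solvation model based on density) continuum model of acetonitrile at B3LYP-D3(BJ)/def2-SVP, in electronic energy, moves the barrier, counted from the reactant at its lowest located minimum, by 0.7 kcal/mol, which counts as about the same. A second solvent enters in the same way. Going from the gas phase to a conductor-like polarizable continuum model of toluene at B3LYP-D3(BJ)/def2-SVP, in electronic energy, moves the barrier, counted from the reactant at its lowest located minimum, by 0.5 kcal/mol, which counts as about the same. Finally, going from the gas phase to the SMD (solvation model based on density) continuum model of toluene at B3LYP-D3(BJ)/def2-SVP, in electronic energy, moves the barrier, counted from the reactant at its lowest located minimum, by 0.1 kcal/mol, which counts as about the same.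

The path leads on to the ring. The step ends with a reaction energy in electronic energy between the minima at the two ends of the path at B3LYP-D3(BJ)/def2-SVP in the gas phase that comes to -39.4 kcal/mol. It also shows a reaction energy in electronic energy between the minima at the two ends of the path at ωB97M-V/def2-TZVP//B3LYP-D3(BJ)/def2-SVP in the gas phase that comes to -50.6 kcal/mol.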